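How much of the bond change in `N#CCC[C:4](CCC#N)=[O+:5][O-:1].FC(F)C[OH:7]>>N#CCC[C:4](CCC#N)([O:5][OH:1])[O:7]CC(F)F` has happened by the time the path crosses its saddle point?

The step drawn here, read from left to right, is an addition of the O-H bond of a single water or alcohol molecule across a carbonyl oxide, computed in the gas phase.

Partner A is `N#CCC[C:4](CCC#N)=[O+:5][O-:1]`, which bears O1, C4 and O5, and partner B is `[OH:7]CC(F)F`, which bears H7 and O7.

Read the drawing first. C4 carries two identical arms, each made of two methylene groups and ending in a cyano group. C4 is also double-bonded to O5, which bears the formal positive charge, and O1, attached to O5, bears the formal negative charge. In partner B, O7 holds H7 and is bonded to a methylene group, whose neighbouring carbon bears two fluorines.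

Which bonds have to change? C4-O7 forms, O1-H7 forms and O7-H7 breaks, while C4-O5 drops to a single bond.

What does the structure at the saddle point look like? The optimised geometry has lengths of 2.06 Å for C4-O7 and 1.32 Å for O1-H7 and 1.15 Å for O7-H7 at the transition state. For scale, the calculation has C4-O7 measuring 1.42 Å at the product end of the path and O1-H7 measuring 0.97 Å, alongside O7-H7 measuring 0.99 Å at the reactant end of the path.

How much of each change do those lengths stand for? Charges are IAO charges and bond orders are Wiberg bond orders in the IAO basis, at B3LYP-D3(BJ)/def2-SVP. C4-O7 has made 33% of its change in bond order at the transition state, O1-H7 has made 33% of its change in bond order and O7-H7 has made 30% of its change in bond order. On average the three forming and breaking bonds stand at 32% of their change in bond order, and the saddle point is early.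

Is this one event or a sequence of events? The path has a single stage. And how do the two bonds at H7 move relative to each other? Here along the path O1-H7 and O7-H7 change together.

Which partner gives electrons to the other? Among the orbitals, the gap from the HOMO of partner B to the LUMO of partner A at B3LYP-D3(BJ)/def2-SVP, 5.3 eV, is smaller than the gap from the HOMO of partner A to the LUMO of partner B at B3LYP-D3(BJ)/def2-SVP, 8.3 eV. The calculation finds a net charge of 0.01 e on partner A at the transition state and a net charge of -0.01 e on partner B at the transition state.

How high is the climb to this structure? Energies are given in electronic energy at PBE0-D3(BJ)/def2-SVP//B3LYP-D3(BJ)/def2-SVP in the gas phase and a barrier is counted from the complex of the two partners, unless something else is named. The computed climb comes out as a 10.8 kcal/mol barrier at PBE0-D3(BJ)/def2-SVP//B3LYP-D3(BJ)/def2-SVP in the gas phase, in electronic energy, above the complex of the two partners.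

What does it cost to bend each partner into shape? The electronic distortion energy of partner A at B3LYP-D3(BJ)/def2-SVP in the gas phase, 16.3 kcal/mol, and that of partner B, 16.3 kcal/mol, are about the same. Against that cost stands an electronic interaction energy of -39.6 kcal/mol between the two distorted partners at the transition state at B3LYP-D3(BJ)/def2-SVP in the gas phase.

And where does the step end? The answer is a -23.1 kcal/mol reaction energy at PBE0-D3(BJ)/def2-SVP//B3LYP-D3(BJ)/def2-SVP in the gas phase, in electronic energy, between the minima at the two ends of the path.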